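One look at the structures: `Fc1cccc([N:7]=[N+:9]=[N-:3])c1.[CH2:6]=[CH2:2]>>Fc1cccc([N:7]2[N:9]=[N:3][CH2:2][CH2:6]2)c1`. The forecaster reasoned at once that the two ends of the azide would be electronically unlike. The step drawn here, read from left to right, is a 1,3-dipolar cycloaddition of an azide to an alkene. Partner A is `[N-:3]=[N+:9]=[N:7]c1cccc(F)c1`, which bears N3, N7 and N9, and partner B is `[CH2:6]=[CH2:2]`, which bears C2 and C6.

What does the drawing itself settle? N3 is the terminal nitrogen and bears the formal negative charge. N7 carries the benzene ring, with the fluorine in the meta position. N7-C6 and N3-C2 form. C6-C2 drops to a single bond, and N7-N9 drops to a single bond as well. The product holds a five-membered ring of N7, N9, N3, C2 and C6. The drawing leaves three things open: how high the climb is, how long the forming bonds are at the saddle point, and where that point sits on the path.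

On the height, the forecaster reasoned that partner B would be an unactivated alkene, so the pair should bring no strong polarization to the barrier. The forecaster mistook N3 for the more nucleophilic end, which in an azide is the substituted nitrogen, here N7. It reasoned that the benzene ring would delocalize the lone pair of N7. N3-C2 was thought to be the shorter of the two forming bonds at the saddle point, and N7-C6 would be the longer. The forecaster judged that both bonds would still be long there, and it concluded that the transition state would be central.

One convention has to stand before any height: unless something else is named, barriers are counted from the complex of the two partners and given in electronic energy, in the gas phase, at ωB97M-V/def2-TZVP//B3LYP-D3(BJ)/def2-SVP. A first figure for the climb is a 12.8 kcal/mol barrier at B3LYP-D3(BJ)/def2-SVP in the gas phase, in electronic energy, above the separated molecules. What does each molecule pay on the way up? The electronic distortion energy of partner A at B3LYP-D3(BJ)/def2-SVP in the gas phase, 21.1 kcal/mol, is larger than that of partner B, 5.2 kcal/mol. Against that cost stands an electronic interaction energy of -13.6 kcal/mol between the two distorted partners at the transition state at B3LYP-D3(BJ)/def2-SVP in the gas phase. And what is the climb from the complex itself? The calculation arrives at a 22.1 kcal/mol barrier at ωB97M-V/def2-TZVP//B3LYP-D3(BJ)/def2-SVP in the gas phase, in electronic energy, above the complex of the two partners. The blind forecast of 20.0 kcal/mol for the barrier in electronic energy above the complex of the two partners at ωB97M-V/def2-TZVP//B3LYP-D3(BJ)/def2-SVP in the gas phase lies 2.1 kcal/mol under the calculated value. The other end of the path brings a -28.6 kcal/mol reaction energy at ωB97M-V/def2-TZVP//B3LYP-D3(BJ)/def2-SVP in the gas phase, in electronic energy, between the minima at the two ends of the path.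

How long are the forming bonds at the saddle point? The optimised structure has N7-C6 at 2.17 Å at the transition state. The forecast of 2.32 Å for N7-C6 is 0.15 Å longer than the calculated value and counts as a hit. Its counterpart in the ring stands as N3-C2 at 2.13 Å. The forecast of 2.18 Å for N3-C2 is 0.05 Å longer than the calculated value and counts as a hit. The product end of the path offers a yardstick for both, with N7-C6 at 1.46 Å at the product end of the path and N3-C2 at 1.48 Å.

Lengths need a second measure beside them: by bond order is meant the Wiberg bond order in the IAO basis, by charge the IAO charge, at B3LYP-D3(BJ)/def2-SVP. How far, then, have the bonds come at the saddle point? The computed structure carries an N7-C6 bond order of 0.32 at the transition state and an N3-C2 bond order of 0.37. The drawn double bond of partner B shows a C6-C2 bond order of 1.59. Inside the azide there are an N7-N9 bond order of 1.40 and an N3-N9 bond order of 2.09. Set against the whole path, N7-C6 stands at 33% of its change in bond order, and N3-C2 stands at 37% of its change in bond order. On average the two forming bonds stand at 35% of their change in bond order. The blind forecast that the transition state would be central does not hold: the transition state is early.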